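Start with the bonds in `[N-:4]=[N+:3]=[O:6].O=C(OCc1ccccc1)[CH:8]=[CH2:9]>>O=C(OCc1ccccc1)[C@@H:8]1[O:6][N:3]=[N:4][CH2:9]1`: O6-C8 and N4-C9 form, and O6-N3 and C8-C9 each drop to a single bond. As drawn, from left to right, this step is a 1,3-dipolar cycloaddition of nitrous oxide to an alkene. What are the two molecules? On the left stands nitrous oxide, a chain of three atoms: N4, N3 and O6. As drawn, N4 at one end carries a formal negative charge, N3 in the middle a formal positive charge, and O6 at the other end none. N3 is double-bonded to each of its neighbours. The N4-N3 link is drawn double on both sides of the arrow, so the drawing gives you no change to read there. The partner is the benzyl ester of acrylic acid. What sits at its two alkene carbons? C8 bears one hydrogen and the ester carbonyl carbon, whose second oxygen leads through a methylene group to a phenyl ring. C9 is the end of the chain, with two hydrogens and C8 as its neighbours. Which end of nitrous oxide meets which carbon? O6 meets C8, the carbon with the ester group, and N4 meets C9, the unsubstituted end. No bond breaks outright: each pair of atoms joined on the left stays joined on the right. At the saddle point the reacting atoms form a ring of five atoms, and the ester carbonyl group is s-cis to the reacting C8-C9 double bond. What do you get on the right? A new five-membered ring of C8, O6, N3, N4 and C9, with both formal charges gone. C8 now bears O6, C9, its hydrogen and the ester group, and it is drawn as a stereocentre of one configuration; C9 is a ring methylene bound to N4. Geometries from B3LYP-D3(BJ)/def2-SVP; on them electronic energies in the gas phase, barriers from the separated molecules. Between B3LYP-D3(BJ)/def2-SVP and ωB97M-V/def2-TZVP this step's barrier moves by +5.3 kcal/mol: from 23.1 kcal/mol to 28.4 kcal/mol. The class's own record, 75 steps computed alike: a median move of +4.9 kcal/mol, eight of ten from +3.8 kcal/mol to +5.8 kcal/mol: this step lies inside that span. In eight of ten or more of these steps the class's median, added to the barrier at B3LYP-D3(BJ)/def2-SVP, gave the barrier at ωB97M-V/def2-TZVP to within 1.1 kcal/mol: on a next step of the class computed alike allow for that much. For this step the sum is 28.0 kcal/mol and the barrier at ωB97M-V/def2-TZVP 28.4 kcal/mol: 0.4 kcal/mol apart, within the allowance; taken as it is, the barrier at B3LYP-D3(BJ)/def2-SVP misses that at ωB97M-V/def2-TZVP by 5.3 kcal/mol; this step is itself among the 75 steps counted.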